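Which bonds change in the rearrangement `COC(=O)c1ccc(-c2cc[c:5]([N+:8]#[C-:6])cc2)cc1>>COC(=O)c1ccc(-c2cc[c:5]([C:6]#[N:8])cc2)cc1`, and how high is its barrier?

The reacting atoms sit at one end of a biaryl skeleton. C5 is a carbon of a six-membered ring of the benzene type, and each of its two ring neighbours carries a hydrogen. The ring carbon para to C5 is bonded to a second six-membered ring of the same type. The carbon para to that link carries a methyl ester group, so the ester stands on the other ring, at the opposite end of the molecule from C5. On C5 sits the isocyano group. N8 is the atom bonded to C5, and C6 is the terminal atom, joined to N8 by a triple bond. As drawn, N8 bears a formal positive charge and C6 a formal negative charge. C6 has no substituent at all in the reactant: its single neighbour is N8.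

In the product the same two atoms stand in reverse order. C6 is bonded to C5, N8 is the terminal atom, the triple bond between them is still drawn, and the formal charges are gone: this is a cyano group on the same ring carbon. Reactant and product are therefore isomers, one molecule on each side, with no further molecule in the step. Comparing the two sides, C5-C6 forms and C5-N8 breaks. Everything else as drawn is identical on both sides: the two rings, the link between them and the ester group. So C5 keeps its place in the ring and exchanges one neighbour, N8, for C6, an atom already bonded to N8. The second part of the question concerns the height of that exchange.

No structure was relaxed in a solvent: each number there rests on single points at the gas-phase geometries and is set against the gas phase; energies are electronic, at B3LYP-D3(BJ)/def2-SVP, the barrier counted from the minimum at the reactant end of the path; 0.5 kcal/mol or less counts as about the same. The calculation finds a barrier of 42.0 kcal/mol in the gas phase for the exchange at C5. In the conductor-like model acetonitrile raises the barrier by 0.3 kcal/mol and toluene raises it by 0.2 kcal/mol: both count as about the same as in the gas phase. In SMD acetonitrile lowers the barrier by 0.5 kcal/mol and toluene lowers it by 0.3 kcal/mol: both count as about the same as in the gas phase. For acetonitrile SMD leaves the barrier 0.8 kcal/mol below the conductor-like model's, the larger of the two gaps between the models. By charge is meant the IAO charge. The labelled atoms are, as drawn, the ring carbon C5, the isocyano nitrogen N8 and the isocyano carbon C6, and at them C5-C6 forms and C5-N8 breaks. Signs aside, the labelled atoms bear about as much charge at the transition state as at the reactant end of the path. In every 100 steps computed alike whose labelled atoms bear about as much charge, signs aside, at the transition state, acetonitrile in the conductor-like model lowers the barrier in 51, raises it in 16 and leaves it about the same in 33: this step belongs to the 33 with about the same barrier; in SMD acetonitrile leaves this step's barrier about the same.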